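Let's start with what sits on the reacting atoms in `CC[CH:7]=[N+:4]=[N-:3].CS[C:1]#[C:8]C>>CC[C@H:7]1[N:4]=[N:3][C:8](C)=[C:1]1SC`. C7 carries an ethyl group and one hydrogen, and it is double-bonded to N4, which leads on to the terminal N3. On the other partner, C1 carries a sulfur with its methyl group and C8 carries a methyl group.

The step drawn here, read from left to right, is a 1,3-dipolar cycloaddition of a diazo compound to an alkyne.

What has to change? You can read it off the drawing: C7 joins C1 and N3 joins C8, so two new bonds form, C7-C1 and N3-C8. C7-N4 drops to a single bond, and the triple bond C1-C8 drops to a double bond. The product holds a five-membered ring of C7, N4, N3, C8 and C1.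

Where do the structures come from? The saddle point and the minima on both sides were optimised at B3LYP-D3(BJ)/def2-SVP, and at that saddle point the reacting atoms form a ring of five atoms. Every other level you meet today is a single point on those structures. So two questions are open for you: how high is the barrier, and how far does that number differ from level to level?

The setting, unless another is named: electronic energy, B3LYP-D3(BJ)/def2-SVP, the gas phase, with a barrier measured from the separated molecules.

The calculation finds a barrier of 9.7 kcal/mol at B3LYP-D3(BJ)/def2-SVP in the gas phase, in electronic energy, above the separated molecules. Keep the basis set of the optimisation, take another functional, and you have a barrier of 9.1 kcal/mol at PBE0-D3(BJ)/def2-SVP//B3LYP-D3(BJ)/def2-SVP in the gas phase, in electronic energy, above the separated molecules. A third functional on that basis set brings a barrier of 13.3 kcal/mol at ωB97X-D/def2-SVP//B3LYP-D3(BJ)/def2-SVP in the gas phase, in electronic energy, above the separated molecules. Give that third functional its second basis set and you reach a barrier of 16.0 kcal/mol at ωB97X-D/def2-TZVP//B3LYP-D3(BJ)/def2-SVP in the gas phase, in electronic energy, above the separated molecules. The remaining functional comes in two basis sets, beginning with a barrier of 11.6 kcal/mol at M06-2X/6-31G(d)//B3LYP-D3(BJ)/def2-SVP in the gas phase, in electronic energy, above the separated molecules. Its second basis set brings a barrier of 12.7 kcal/mol at M06-2X/6-311+G(d,p)//B3LYP-D3(BJ)/def2-SVP in the gas phase, in electronic energy, above the separated molecules.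

And the two ends of the path? Here you start from a -58.3 kcal/mol reaction energy at B3LYP-D3(BJ)/def2-SVP in the gas phase, in electronic energy, between the separate, relaxed molecules of the two sides. Beside it stands a -66.5 kcal/mol reaction energy at PBE0-D3(BJ)/def2-SVP//B3LYP-D3(BJ)/def2-SVP in the gas phase, in electronic energy, between the separate, relaxed molecules of the two sides. The next entry is a -63.5 kcal/mol reaction energy at ωB97X-D/def2-SVP//B3LYP-D3(BJ)/def2-SVP in the gas phase, in electronic energy, between the separate, relaxed molecules of the two sides, and its companion is a -58.0 kcal/mol reaction energy at ωB97X-D/def2-TZVP//B3LYP-D3(BJ)/def2-SVP in the gas phase, in electronic energy, between the separate, relaxed molecules of the two sides. The remaining pair opens with a -63.3 kcal/mol reaction energy at M06-2X/6-31G(d)//B3LYP-D3(BJ)/def2-SVP in the gas phase, in electronic energy, between the separate, relaxed molecules of the two sides. It closes with a -59.2 kcal/mol reaction energy at M06-2X/6-311+G(d,p)//B3LYP-D3(BJ)/def2-SVP in the gas phase, in electronic energy, between the separate, relaxed molecules of the two sides.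

Now set each barrier against the level of the optimisation, in the same order. Take the second functional: with B3LYP-D3(BJ)/def2-SVP as the reference, PBE0-D3(BJ)/def2-SVP//B3LYP-D3(BJ)/def2-SVP moves the barrier, counted from the separated molecules, by no more than 0.6 kcal/mol, in electronic energy in the gas phase: the two values count as about the same. For the third, with B3LYP-D3(BJ)/def2-SVP as the reference, ωB97X-D/def2-SVP//B3LYP-D3(BJ)/def2-SVP gives a barrier, counted from the separated molecules, that is 3.6 kcal/mol higher, in electronic energy in the gas phase. With its second basis set, with B3LYP-D3(BJ)/def2-SVP as the reference, ωB97X-D/def2-TZVP//B3LYP-D3(BJ)/def2-SVP gives a barrier, counted from the separated molecules, that is 6.3 kcal/mol higher, in electronic energy in the gas phase. On to the remaining functional: with B3LYP-D3(BJ)/def2-SVP as the reference, M06-2X/6-31G(d)//B3LYP-D3(BJ)/def2-SVP gives a barrier, counted from the separated molecules, that is 1.9 kcal/mol higher, in electronic energy in the gas phase. And in its second basis set, with B3LYP-D3(BJ)/def2-SVP as the reference, M06-2X/6-311+G(d,p)//B3LYP-D3(BJ)/def2-SVP gives a barrier, counted from the separated molecules, that is 3.0 kcal/mol higher, in electronic energy in the gas phase.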